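Let us begin with what is drawn on the board. The diene is `Br[c:2]1[cH:7][cH:3]o[cH:9]1`: bromine sits on C2, while C3 and C9 are the two ring carbons bonded to the oxygen, and C9 is the one beside the brominated carbon. The other partner is `[CH2:1]=[C:5](Cl)C(=O)OC` in the chloro member and `[CH2:1]=[C:5](F)C(=O)OC` in the fluoro member. In both, C5 carries the ester group and the halogen, and C1 is a methylene end. Two bonds form, C3-C5 and C9-C1, and the transition state in each member is endo, with the ester carbonyl s-cis to the C1-C5 double bond and the reacting atoms in a ring of six. So the one change, chlorine for fluorine, stands directly on an atom that gains a bond.

What should that swap do? The forecaster reasoned that chlorine would pull the accepting orbital of the alkene down more effectively than fluorine, whose lone pairs would push back into the double bond. That alone would speak for the chloro member. The forecaster expected the carbon-fluorine bond to strengthen as C5 pyramidalizes. It expected chlorine to profit much less from that bending. The forecaster concluded that these terms would outweigh the orbital advantage, and that the fluoro member would have the lower barrier by a gap it guessed at.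

What follows is electronic energy at ωB97M-V/def2-TZVP on geometries from B3LYP-D3(BJ)/def2-SVP in the gas phase wherever nothing else is named, with each barrier counted from the separated molecules. The blind forecast that the fluoro member would have the lower barrier does not hold: the barrier in electronic energy above the separated molecules at ωB97M-V/def2-TZVP//B3LYP-D3(BJ)/def2-SVP in the gas phase for the fluoro member, 18.9 kcal/mol, is higher than that for the chloro member, 17.0 kcal/mol. As for the size of the gap, the blind forecast of 1.3 kcal/mol for the gap by which the fluoro member would lie below the other, both barriers taken in electronic energy above the separated molecules at ωB97M-V/def2-TZVP//B3LYP-D3(BJ)/def2-SVP in the gas phase, came out 3.2 kcal/mol too large. Setting member against member, the barrier in electronic energy above the separated molecules at ωB97M-V/def2-TZVP//B3LYP-D3(BJ)/def2-SVP in the gas phase of the chloro member lies 1.9 kcal/mol below that of the fluoro member.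

Now we look at each transition state, one bond at a time. The charges are IAO charges and the bond orders are of Wiberg's kind, in the IAO basis, at B3LYP-D3(BJ)/def2-SVP. The bond at the changed carbon is the place to start. C3-C5 stands at 31% of its change in bond order at the transition state of the fluoro member, and C3-C5 stands at 26% of its change in bond order at the transition state of the chloro member. Next we turn to the bond at the methylene end and to the ring carbons that take the new bonds: the two members are about the same in the share of its change in bond order that C9-C1 has made, the charge on C3 and the charge on C9, all at the transition state. Looking inside each member, at the transition state of the fluoro member, C9-C1 is further along than C3-C5. Likewise, at the transition state of the chloro member, C3-C5 is less advanced than C9-C1. Placing the saddle point along the path, the transition state is central in both members.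

What about the two alkene carbons? At the halogen-bearing end, the charge on C5 at the transition state of the fluoro member, 0.19 e, is more positive than that at the transition state of the chloro member, -0.12 e. At the methylene end, the charge on C1 at the transition state of the fluoro member, -0.29 e, is more negative than that at the transition state of the chloro member, -0.26 e.

We can follow the step through to the bridged products. There, the reaction energy in electronic energy between the separate, relaxed molecules of the two sides at ωB97M-V/def2-TZVP//B3LYP-D3(BJ)/def2-SVP in the gas phase for the fluoro member, -16.5 kcal/mol, and that for the chloro member, -17.3 kcal/mol, are about the same. One more pair of barriers goes on the board: the barrier in electronic energy above the separated molecules at B3LYP-D3(BJ)/def2-SVP in the gas phase for the chloro member, 12.1 kcal/mol, is lower than that for the fluoro member, 14.6 kcal/mol.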